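The forecaster pictured `Clc1cc2c(cc1O)C1(CCCC1)C[N:8](CC2)C.[Cl:1][CH2:3]C(NC)=O>>CNC(=O)[CH2:3][N@+:8]1(C)CCc2cc(Cl)c(O)cc2C2(CCCC2)C1.[Cl-:1]` as the attack of a neutral nitrogen on a carbon bearing chlorine, with chloride leaving from the far side. The drawing shows an SN2 attack on an alkyl halide by a tertiary amine. Two bonds are concerned: N8-C3 forms and C3-Cl1 breaks. In the product N8 bears a formal positive charge and four bonds to carbon, and Cl1 is a chloride anion.

The forecaster reasoned that the separation of charge would be paid for only by attraction within the forming ion pair. It expected that cost to appear in the barrier. The forecaster expected C3-Cl1 to be clearly stretched at the transition state and N8-C3 to be fairly short. The forecaster thought the neighbouring amide carbonyl would lower the barrier, since its low-lying acceptor orbital should overlap with the breaking bond. It reasoned that the amide hydrogen on nitrogen could ease the departure of Cl1 through a weak contact. The forecaster judged N8 a hindered nucleophile, and it expected the neopentyl-like ring carbon beside the spiro centre to obstruct the approach. That obstruction should raise the barrier and keep the forming bond from becoming very short. The forecaster assumed that contacts between the reactants would be partly lost at the transition state, and that this would add to the barrier. The forecaster concluded with one value for the barrier and one transition-state length each for C3-Cl1 and N8-C3.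

A neural network potential named OrbMol v2 provided energies and structures. For the energies, the measure is gas-phase electronic energy, from the complex of both partners, except where stated. The calculation shows a barrier of 27.2 kcal/mol. The blind guess of 22.0 kcal/mol for the barrier lay 5.2 kcal/mol too low. The path began from a single starting conformer.

For the bonds, charges and Wiberg bond orders are those of GFN2-xTB. The saddle point carries N8-C3 with a bond order of 0.37 at the saddle and C3-Cl1 with a bond order of 0.49. Turning to the lengths, the reactant side has C3-Cl1 of length 1.79 Å at the start of the path. The saddle point has C3-Cl1 measuring 2.32 Å in the transition state. The guess of 2.32 Å for C3-Cl1 turned out right to the printed digit. On the product side stands N8-C3 measuring 1.51 Å at the product end of the path. The saddle point shows an N8-C3 distance of 2.02 Å in the transition state. The guess of 2.02 Å for N8-C3 turned out right to the printed digit. The potential aims to copy ωB97M-V with def2-TZVPD.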